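Can you walk me through what happens when this amine meets this bromide?

Gladly. We begin with the drawing: `C[N:9](C)Cc1cccc(F)c1.N#C[CH2:7][Br:6]>>C[N+:9](C)(Cc1cccc(F)c1)[CH2:7]C#N.[Br-:6]`. On the left stand two molecules, and it pays to read what sits on each reacting atom. In the amine, N9 carries two methyl groups and a benzyl group, and it has no hydrogen on it. The benzyl group ends in a ring of six carbons, and that ring bears a fluorine atom meta to its methylene group. The fluorine therefore stands on neither reacting atom; it is several bonds away from N9. In the bromide, C7 is a methylene carbon with two groups on it: the cyano group on one side and Br6 on the other. On the right, N9 carries four carbon groups and a formal positive charge, and Br6 stands alone as bromide with a formal negative charge. Comparing the two sides gives the whole list of changes: the new bond N9-C7 forms, and C7-Br6 breaks. C7 is the one atom that belongs to both.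

As drawn, from left to right, this step is a Menshutkin reaction (an amine with an alkyl halide).

Now for the path, and two conventions for the numbers from here on. In the calculation, the level is B3LYP-D3(BJ)/ma-def2-SVP (with p functions on hydrogen) in a conductor-like polarizable continuum model of acetonitrile and the energies are given in electronic energy, unless something else is named; a barrier is counted from the complex of the two partners; the geometries were optimised in that medium too. Likewise, bond orders are Wiberg bond orders in the IAO basis and charges are IAO charges.

The path has a single stage.

Take the pair N9-C7 and the pair C7-Br6, and watch both distances: at 4% of the stretch of the path in which the bonds change the electronic energy at B3LYP-D3(BJ)/ma-def2-SVP (with p functions on hydrogen) in a conductor-like polarizable continuum model of acetonitrile is 2.6 kcal/mol above the complex of the two partners, with N9-C7 at 2.60 Å (bond order 0.06), C7-Br6 at 2.07 Å (0.86).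

Keep C7 in view from here, the atom between N9 and Br6.

Where does the transition state lie? The transition state lies at 40% of the stretch of the path in which the bonds change. Judged by how far the bond changes have come, the transition state is early.

How high is the climb to reach it? The calculation finds a barrier of 8.8 kcal/mol in electronic energy above the complex of the two partners at B3LYP-D3(BJ)/ma-def2-SVP (with p functions on hydrogen) in a conductor-like polarizable continuum model of acetonitrile. Beside that figure stands a barrier of 15.9 kcal/mol in electronic energy above the complex of the two partners at ωB97M-V/def2-TZVP//B3LYP-D3(BJ)/ma-def2-SVP (with p functions on hydrogen) in a conductor-like polarizable continuum model of acetonitrile.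

Now look at N9-C7 and C7-Br6 at the transition state itself: at 40% of the stretch of the path in which the bonds change the electronic energy at B3LYP-D3(BJ)/ma-def2-SVP (with p functions on hydrogen) in a conductor-like polarizable continuum model of acetonitrile is 8.8 kcal/mol above the complex of the two partners, with N9-C7 at 2.24 Å (bond order 0.30), C7-Br6 at 2.40 Å (0.52).

The point at 40% of that stretch is not the path's end: its energy stands 32.2 kcal/mol above the minimum at the product end of the path. The calculation gives a reaction energy in electronic energy between the minima at the two ends of the path at B3LYP-D3(BJ)/ma-def2-SVP (with p functions on hydrogen) in a conductor-like polarizable continuum model of acetonitrile that comes to -23.4 kcal/mol.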